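The forecaster thought at once of the four-membered ring that carries the bromine. Here is what it was looking at: `COCc1cccc[n:2]1.C1C[CH:6]([Br:3])C1>>COCc1cccc[n+:2]1[CH:6]1CCC1.[Br-:3]`. As drawn, from left to right, this step is a Menshutkin-type alkylation of an azine at nitrogen by an alkyl halide. Partner A is `COCc1cccc[n:2]1`, which bears N2, and partner B is `[Br:3][CH:6]1CCC1`, which bears Br3 and C6.

Read the drawings with me. Partner A has a six-membered ring with a methoxymethyl group on one ring carbon. That carbon is the neighbour of N2. Partner B has a four-membered ring carrying a bromine. Two bonds change: N2-C6 forms and C6-Br3 breaks.

What would you make of this with only the structures in front of you? The forecaster reasoned that the ether oxygen could not conjugate with the ring. It concluded that N2 would react much like the nitrogen of the parent heterocycle. The group beside N2 might also get in the way of the attacking lone pair. The forecaster argued that C6 would have to flatten on the way to the transition state, and that the ring would resist this. Bromide should be a good leaving group, and that should keep the barrier within reach. The forecaster judged that the ring would push the barrier up and that the bromide would hold it back.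

And the transition state? The forecaster reasoned that a neutral nucleophile would be creating charges, and that this would shift the transition state toward products. C6-Br3 should be stretched well beyond its normal length, while N2-C6 should still be long. The forecaster concluded that the transition state would be late.

Now turn to the calculation, and begin with the breaking bond. At the reactant end you find C6-Br3 measuring 1.99 Å at the reactant end of the path. The optimised transition state has C6-Br3 measuring 2.67 Å at the transition state. The forecast of 2.48 Å for C6-Br3 was 0.19 Å too short.

What about the forming bond? The same structure has N2-C6 measuring 2.40 Å. The forecast of 2.12 Å for N2-C6 was 0.28 Å too short. For comparison, the product end of the path has N2-C6 measuring 1.49 Å at the product end of the path. Across the reacting centre you can read an angle N2-C6-Br3 of 155° at the transition state.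

Lengths are one measure, and bond orders are another: the charges are IAO charges and the bond orders are of Wiberg's kind, in the IAO basis, at B3LYP-D3(BJ)/ma-def2-SVP (with p functions on hydrogen). The computed structure carries N2-C6 with a bond order of 0.23 at the transition state and C6-Br3 with a bond order of 0.38. How far has each bond come? N2-C6 has made 23% of its change in bond order, and C6-Br3 has made 60% of its change in bond order. The two forming and breaking bonds have made 41% of their change in bond order on average. The blind forecast that the transition state would be late does not hold: this is a central transition state. As for the sequence, along the path C6-Br3 changes before N2-C6. The path has a single stage.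

Next, read the charges in pairs. For the bromine you have -0.17 e on Br3 at the reactant end of the path, then -0.71 e on Br3 at the transition state. The carbon it is attached to goes with -0.11 e on C6 at the reactant end of the path, then 0.11 e on C6 at the transition state. And between the partners? Partner A has given up 0.18 e of charge at the transition state, and partner B has taken up 0.18 e of charge at the transition state. What do the frontier orbitals say? The gap from the HOMO of partner A to the LUMO of partner B at B3LYP-D3(BJ)/ma-def2-SVP (with p functions on hydrogen), 6.7 eV, and the gap from the HOMO of partner B to the LUMO of partner A at B3LYP-D3(BJ)/ma-def2-SVP (with p functions on hydrogen), 6.5 eV, are about the same.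

Now for the energies. What follows is electronic energy at ωB97M-V/def2-TZVP on geometries from B3LYP-D3(BJ)/ma-def2-SVP (with p functions on hydrogen) in a conductor-like polarizable continuum model of acetonitrile wherever nothing else is named, with each barrier counted from the separated molecules; the geometries were optimised in that medium too. Across the step as drawn, the calculation gives a -15.0 kcal/mol reaction energy in electronic energy between the separate, relaxed molecules of the two sides at ωB97M-V/def2-TZVP//B3LYP-D3(BJ)/ma-def2-SVP (with p functions on hydrogen) in a conductor-like polarizable continuum model of acetonitrile. What does the transition-state geometry cost each partner? The 0.1 kcal/mol of electronic energy to distort partner A, the 23.9 kcal/mol of electronic energy to distort partner B and the electronic interaction energy of -8.1 kcal/mol between them add up to the barrier of 15.9 kcal/mol in electronic energy above the separated molecules at B3LYP-D3(BJ)/ma-def2-SVP (with p functions on hydrogen) in a conductor-like polarizable continuum model of acetonitrile. How much does the continuum contribute? Going from the gas phase to a conductor-like polarizable continuum model of acetonitrile at B3LYP-D3(BJ)/ma-def2-SVP (with p functions on hydrogen), both on the geometries optimised in a conductor-like polarizable continuum model of acetonitrile, in electronic energy, lowers the barrier, counted from the separated molecules, by 7.6 kcal/mol.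

So how high is the barrier, across the methods you can compare? On the geometries optimised at B3LYP-D3(BJ)/ma-def2-SVP (with p functions on hydrogen), the saddle point's and those of the minima on both sides, the barrier in electronic energy above the separated molecules in a conductor-like polarizable continuum model of acetonitrile comes to 15.9 kcal/mol at B3LYP-D3(BJ)/ma-def2-SVP (with p functions on hydrogen), 17.5 kcal/mol at B3LYP-D3(BJ)/def2-TZVP, 21.7 kcal/mol at PBE0-D3(BJ)/def2-TZVP, 22.3 kcal/mol at ωB97X-D/def2-TZVP and 22.0 kcal/mol at ωB97M-V/def2-TZVP. The blind forecast of 28.0 kcal/mol for the barrier in electronic energy above the separated molecules at ωB97M-V/def2-TZVP//B3LYP-D3(BJ)/ma-def2-SVP (with p functions on hydrogen) in a conductor-like polarizable continuum model of acetonitrile was 6.0 kcal/mol too high.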